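Notes for later, starting from the drawing: `CCC[NH2+:9][BH3-:1].C[C:8](c1ncco1)=[O:2]>>CCC[NH:9][BH2:1].C[C@@H:8](c1ncco1)[OH:2]`.

On the left partner, N9 carries a propyl chain, H9 and one further hydrogen, and it is bonded to B1. B1 carries H1 and two further hydrogens. As drawn, N9 has the formal plus charge and B1 the formal minus charge. On the other partner, C8 carries a methyl group, the double-bonded O2 and a ring carbon. That ring is five-membered, with one oxygen and one nitrogen in it, and the attached ring carbon stands between those two.

Now the right side of the arrow. C8 carries the former H1, the methyl group, the ring and O2, and O2 carries the former H9. N9 keeps the propyl chain and one hydrogen, B1 keeps two hydrogens, and the two atoms stay bonded to each other. The formal charges are gone. So H1 moves from B1 to C8, and H9 moves from N9 to O2. Two bonds form, H1-C8 and H9-O2, and two break, B1-H1 and H9-N9. C8-O2 drops to a single bond.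

The step drawn here, read from left to right, is a transfer of two hydrogens from an amine borane to a carbonyl group.

Conventions for these notes, once. Here the level is B3LYP-D3(BJ)/def2-SVP in the gas phase, energies are told in electronic energy and a barrier is measured from the complex of the two partners, save where something else is named. The bond orders are of Wiberg's kind, in the IAO basis.

Watch H1 and H9, each with the atom it leaves and the atom it moves to. In the calculation, 1% into the stretch of the path in which the bonds change, the electronic energy at B3LYP-D3(BJ)/def2-SVP in the gas phase stands at 6.2 kcal/mol above the complex of the two partners; H9-O2 is 1.71 Å long (bond order 0.09), H1-C8 is 2.11 Å long (0.04), H9-N9 is 1.03 Å long (0.81), B1-H1 is 1.22 Å long (0.91).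

Where does the transition state lie? The transition state is reached at 37% of the stretch of the path in which the bonds change.

How far have the changing bonds come there, taken as a group? The four forming and breaking bonds have made 42% of their change in bond order at the transition state, on average: by that measure (under 40% early, over 60% late) it is central; where it lies on the way, in per cent of the stretch, is another measure.

How high is the climb to it? The climb comes out as a barrier of 15.7 kcal/mol in electronic energy above the complex of the two partners at B3LYP-D3(BJ)/def2-SVP in the gas phase. Right beside it stands a barrier of 18.4 kcal/mol in electronic energy above the complex of the two partners at ωB97M-V/def2-TZVP//B3LYP-D3(BJ)/def2-SVP in the gas phase. The path has a single stage.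

What about the two bonds on each hydrogen at the transition state? At the transition state, H9-O2 and H9-N9 are about equally far along, and B1-H1 and H1-C8 are about equally far along at the transition state.

And how do the two breaking bonds, B1-H1 and H9-N9, compare at that point? At the transition state, H9-N9 is less advanced than B1-H1.

Now H1-C8 and H9-O2 again, with B1-H1 and H9-N9 beside them. On the computed path, 74% into the stretch of the path in which the bonds change, the electronic energy at B3LYP-D3(BJ)/def2-SVP in the gas phase stands at 0.7 kcal/mol below the complex of the two partners; H9-O2 is 0.98 Å long (bond order 0.78), H1-C8 is 1.12 Å long (0.82), H9-N9 is 1.84 Å long (0.09), B1-H1 is 1.76 Å long (0.10).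

The point at 74% of that stretch is not the path's end: its energy stands 11.2 kcal/mol above the minimum at the product end of the path. The calculation gives a reaction energy that comes to -11.9 kcal/mol in electronic energy between the minima at the two ends of the path at B3LYP-D3(BJ)/def2-SVP in the gas phase.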